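`COC(OC)[C:5](=[C:1]=[O:10])[C:9](C)=[O:3].FC(F)(F)[CH:4]=[O:8]`

Two bonds have to be made, O3-C4 and C1-O8, and you can read both off the reaction as drawn: `COC(OC)[C:5](=[C:1]=[O:10])[C:9](C)=[O:3].FC(F)(F)[CH:4]=[O:8]>>COC(OC)[C:5]1=[C:9](C)[O:3][C@@H:4](C(F)(F)F)[O:8][C:1]1=[O:10]`.

As drawn, from left to right, this step is a [4+2] cycloaddition of an alpha-oxoketene with a carbonyl compound to a 1,3-dioxin-4-one.

Let us go through it atom by atom. What do you have on the left? Take the oxoketene. C1 is the central carbon of the ketene unit, with a double bond to O10 on one side and a double bond to C5 on the other. And what does C5 carry besides C1? It carries a dimethoxymethyl group and C9. C9 is the carbon of an acetyl group: it bears a methyl group and a double bond to O3. So the chain O3, C9, C5, C1 runs through the whole reacting part of this molecule, with an oxygen at one end and the ketene carbon at the other.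

Now the second molecule, trifluoroacetaldehyde. C4 carries a hydrogen, a trifluoromethyl group and a double bond to O8.

How do the two molecules join? O3 bonds to C4, and O8 bonds to C1. Where do the double bonds go? C9-C5 rises to a double bond, and O3-C9 drops to a single bond. C5-C1 drops to a single bond, and so does C4-O8. And what has to be broken? Every atom keeps the neighbours it started with, so what is given up here is double-bond character.

Now look at the right-hand side. The product as drawn holds a six-membered ring of four carbons and two oxygens. Walk round it: C5, C9, O3, C4, O8, C1, and back to C5. What sits on each of these atoms? C5 still bears the dimethoxymethyl group, and C9 still bears the methyl group. C1 has O10 as a carbonyl oxygen outside the ring, next to the ring oxygen O8. C4 stands between O3 and O8 with its hydrogen and its trifluoromethyl group, and it is a stereocentre, drawn in one configuration.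

A bond's progress is the share made of its change in Wiberg bond order from end to end of the path; the energies, electronic, in the gas phase, at B3LYP-D3(BJ)/def2-SVP, count from the complex of the two partners.

7.1 kcal/mol up to the saddle point, -20.6 kcal/mol from end to end of the path.

The saddle point has O3-C4 at 1.94 Å (bond order 0.32) and C1-O8 at 2.13 Å (bond order 0.18).

At the saddle point the two forming bonds have come 26% of their way on the mean; its class, 91 steps computed alike, has a median of 24%, with eight of ten from 21% to 31%: this step lies inside that span.

These steps split at their median reaction energy, -23.1 kcal/mol: the more downhill half has its saddle points at a median of 23%, the other half at 27%: in this class the bonds have come less far at the saddle points of the more downhill steps; this step is of the less downhill half.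

Beside two other classes computed alike, from the most downhill on, each with its median reaction energy and the median of how far the bonds have come at its saddle points: 1,474 steps of the kind a 1,3-dipolar cycloaddition of a nitrile oxide to an alkene: -34.6 kcal/mol, 26%; this step's own class, 91 steps: -23.1 kcal/mol, 24%; 30 steps of the kind a four-centre elimination of a hydrogen halide: +14.2 kcal/mol, 50%.

In this step's class the bonds have come within 7 points of the class's median in eight of ten or more of the steps: so much to allow for on a next step of the class; less far the more downhill that next step is. At the more reliable ωB97M-V/def2-TZVP the median reaction energy for the 1,3-dipolar cycloaddition of a nitrile oxide to an alkene would be about -45 kcal/mol in place of -34.6 kcal/mol.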